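Student: How high is the barrier when the amidoxime adds across acetylene, and what does the transition state look like?

Tutor: Let us begin with what a forecaster thought on seeing only the drawn structures. The forecaster pictured a hydrogen hand-over across a cyclic arrangement, much like a group transfer. The forecaster reasoned that the acid group would make the attacking nitrogen a weaker nucleophile. It reasoned that the same group would make the amino hydrogen easier to give up, and that these two effects should roughly cancel. The forecaster thought that the hydroxyl group on the attacking nitrogen would reduce the availability of its lone pair. The forecaster judged the alkyne to be unactivated, and it reasoned that its carbons would have to rehybridise while the new bonds are made. The forecaster concluded that such an addition should be costly despite the reasonable geometry of the ring. For the hydrogen, the forecaster expected a transfer that would be under way but incomplete, with the old bond to nitrogen stretched and the new bond to carbon still long. The forecaster assumed that the release of energy overall and the price of rehybridisation would balance, so that the saddle point should sit midway, and its guess was a central transition state.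

Now the structures themselves, with names for the two molecules: partner A is `[NH2:2]/[C:3](=[N:9]/O)C(=O)O`, which bears H2, N2, C3 and N9, and partner B is `[CH:8]#[CH:4]`, which bears C4 and C8. Reading the drawing, N9-C4 forms, C8-H2 forms and N2-H2 breaks. The reacting atoms H2, N2, C3, N9, C4 and C8 make up a ring of six atoms at the transition state. On the drawn structures C3-N2 rises to a double bond, N9-C3 drops to a single bond and C4-C8 drops from a triple to a double bond.

We turn to the geometry of the saddle point, starting with the hydrogen and its new carbon. The optimised structure has a C8-H2 distance of 1.75 Å at the transition state. The forecast of 1.52 Å for C8-H2 is 0.23 Å shorter than the calculated value. The same hydrogen is still attached to its nitrogen, where the calculation finds an N2-H2 distance of 1.08 Å. On this second length, the forecast of 1.23 Å for N2-H2 is 0.15 Å longer than the calculated value and counts as a hit. For the bond between the two heavy atoms the saddle point shows an N9-C4 distance of 1.90 Å.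

Next comes the question of how much each bond has changed, and for that a convention is needed: bond orders are Wiberg bond orders in the IAO basis and charges are IAO charges, at B3LYP-D3(BJ)/def2-SVP. Among the new bonds, N9-C4 stands at 41% of its change in bond order at the transition state, while C8-H2 stands at 18% of its change in bond order. For the bond that is given up, N2-H2 stands at 20% of its change in bond order. Over all of them, on average the three forming and breaking bonds stand at 26% of their change in bond order. As to where the saddle point lies on the way from reactants to product, the blind forecast that the transition state would be central does not hold: the transition state is early.

That leaves the energy, and here too a convention comes in: the level is ωB97M-V/def2-TZVP//B3LYP-D3(BJ)/def2-SVP in the gas phase and the energies are given in electronic energy, unless something else is named; a barrier is counted from the separated molecules. At the level of the geometry a splitting of the barrier into parts is available: the 7.7 kcal/mol of electronic energy to distort partner A, the 22.1 kcal/mol of electronic energy to distort partner B and the electronic interaction energy of -9.4 kcal/mol between them add up to the barrier of 20.4 kcal/mol in electronic energy above the separated molecules at B3LYP-D3(BJ)/def2-SVP in the gas phase. A second functional on the same geometry yields a 28.7 kcal/mol barrier in electronic energy above the separated molecules at M06-2X/def2-TZVP//B3LYP-D3(BJ)/def2-SVP in the gas phase. A third functional on that geometry brings a 28.1 kcal/mol barrier in electronic energy above the separated molecules at ωB97M-V/def2-TZVP//B3LYP-D3(BJ)/def2-SVP in the gas phase. The blind forecast of 36.0 kcal/mol for the barrier in electronic energy above the separated molecules at ωB97M-V/def2-TZVP//B3LYP-D3(BJ)/def2-SVP in the gas phase lies 7.9 kcal/mol over the calculated value.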